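`C/[CH:6]=[CH:5]/[CH2:9][Si:3](F)(F)F>>C[C@H:6]([CH:5]=[CH2:9])[Si:3](F)(F)F`

`F[Si:3](F)(F)[CH2:9]/[CH:5]=[CH:6]/Cl>>F[Si:3](F)(F)[C@H:6](Cl)[CH:5]=[CH2:9]`

One class holds both reactions shown: taken from left to right as drawn, either one is a 1,3-silyl shift of an allylsilane.

The methyl member carries a methyl group on C6 where the chloro member carries a chlorine atom; that is the single change between them. On the left-hand side of each reaction stands an open chain with the trifluorosilyl group, Si3 and its three fluorines, on the methylene carbon C9, and C9 joined to the double bond C5-C6. On the right-hand side stands an isomer of it, with the trifluorosilyl group on C6 and C9 as a methylene end. Si3-C6 forms and Si3-C9 breaks. C9-C5 rises to a double bond, and C5-C6 drops to a single bond. The changed group sits on C6 on both sides, directly on an atom whose bonds change: on the left-hand side it is three bonds from C9, on the right-hand side two bonds from Si3.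

The four numbers rest on the structures optimised at B3LYP-D3(BJ)/def2-SVP; gas phase and electronic energy are common to the four reaction energies; for both members the reaction energy is taken between the reactant and the product, each at its lowest located minimum, right-hand side less left-hand side; reaction energies are ranked with their signs, the more negative being the lower, and not ranked at 1.0 kcal/mol or less apart. The methyl member's reaction energy at M06-2X/def2-TZVP amounts to 3.9 kcal/mol, the chloro member's to 5.2 kcal/mol; the difference comes to 1.3 kcal/mol, and the lower value belongs to the methyl member. At ωB97M-V/def2-TZVP, 3.8 kcal/mol is computed as the reaction energy of the methyl member, 4.8 kcal/mol as that of the chloro member; the two differ by 1.0 kcal/mol: too close to call. The difference, the chloro member's reaction energy less the methyl member's, is itself a reaction energy: that of a formal exchange, the chloro member's reaction run forwards and the methyl member's run backwards. On going from M06-2X/def2-TZVP to ωB97M-V/def2-TZVP the reaction energy of the methyl member shifts by -0.1 kcal/mol, the one of the chloro member by -0.4 kcal/mol; with its sign, the difference is +1.3 kcal/mol before and +1.0 kcal/mol after the change, 0.3 kcal/mol apart. The count for this class covers 245 pairs built from 186 reactions: 0.2 kcal/mol is the median size of a difference's change, 0.5 kcal/mol that of a reaction energy's shift; in eight pairs out of ten the change is 0.6 kcal/mol or less; ranking is possible at M06-2X/def2-TZVP for 123 pairs: at ωB97M-V/def2-TZVP the ranking comes out the same in 99, opposite in none, too close to call in 24; this pair was itself counted. Given a further pair from this class, estimate the difference at ωB97M-V/def2-TZVP by the one at M06-2X/def2-TZVP; eight times out of ten the two lie within 0.6 kcal/mol; the ranking is kept in 99 of 123 ranked pairs; the 0.2 kcal/mol of a difference compares with 0.5 kcal/mol for a reaction energy on its own: at least double; the counts compare one setting with the other and give no verdict on either level. This pair: a change of 0.3 kcal/mol in the difference, within the 0.6 kcal/mol that covers eight pairs in ten; at M06-2X/def2-TZVP the lower reaction energy belongs to the methyl member; at ωB97M-V/def2-TZVP the call is too close.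

How often such an estimate holds was counted on some computed cases of the class; for further cases it may hold less often.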